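Groups at the reacting atoms first, as drawn in `C=[CH:3][O:6][N:5](C)[C:1](N)=O>>C=[CH:3][N+:5](C)([O-:6])[C:1](N)=O`: a vinyl group sits on O6 through C3, and N5 carries a methyl group and the carbonyl carbon C1. The steps of one class all share one pattern of changing bonds between the same elements; in this step a carbon-nitrogen bond forms and a carbon-oxygen bond breaks; the members are steps that start from one molecule, taken from two public data sets and computed anew. For the class it counts which bonds change and which of them share an atom, nothing else in the molecule; no member has more than 10 non-hydrogen atoms.

Now the reactant, piece by piece. C3 is the inner carbon of the vinyl group: it bears one hydrogen, has a double bond to the methylene end, and its single bond runs to O6. O6 has two neighbours, C3 and N5, and carries no formal charge. N5 is a neutral nitrogen with three neighbours: O6, the methyl group and C1. C1 is a carbonyl carbon that also bears an amino group, so N5 and that amino group flank one carbonyl. The molecule is an open chain, with no ring anywhere. In this step the vinyl group shifts from oxygen to nitrogen: C3-O6 breaks and N5-C3 forms. In the product C3 bears N5 in place of O6, N5 has four neighbours and a formal positive charge, and O6, bound to N5 alone, has a formal negative charge.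

Geometries from B3LYP-D3(BJ)/def2-SVP; on them electronic energies in the gas phase, barriers from the minimum at the reactant end of the path. This step's barrier reads 58.1 kcal/mol at B3LYP/def2-SVP and 57.3 kcal/mol at B3LYP-D3(BJ)/def2-SVP, a move by -0.8 kcal/mol. The class's own record, 120 steps computed alike: a median move of -0.8 kcal/mol, eight of ten from -1.8 kcal/mol to -0.2 kcal/mol: this step lies inside that span. The class's median move, -0.8 kcal/mol, is smaller than the allowance, so it is the allowance that counts; what carries over to a next step computed alike is the barrier at B3LYP/def2-SVP plus the class's median, with an allowance of 1.0 kcal/mol, as an estimate of the barrier at B3LYP-D3(BJ)/def2-SVP: the sum lay that near in eight of ten or more of the steps counted. With nothing added this step's barriers at B3LYP/def2-SVP and at B3LYP-D3(BJ)/def2-SVP lie 0.8 kcal/mol apart; adding the median gives 57.3 kcal/mol and leaves 0.0 kcal/mol: within the allowance. This step is itself among the 120 steps counted.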